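How far apart do two kinds of calculation put the barrier of this step, and what do I allow for on a next step of its class?

Begin with the groups on the reacting atoms of this step, as drawn: `C=[C:1]=[C:8](/[C:7](O)=C/C)[NH2:5]>>C=[C:1]([C-:8]=[NH2+:5])/[C:7](O)=C/C`. By its class are meant the steps of two public data sets, computed anew, that share its pattern of bonds formed, broken and changed in order between the same elements.

The reactant is an allene that carries all its substituents on one end. That end is C8, which bears an amino group through N5 and is also bonded to C7. C1 is the middle carbon of the allene, with a double bond to C8 on one side and a double bond to a methylene end on the other, and it bears no group of its own. C7 is an enol carbon: it bears a hydroxyl group and has a double bond to a carbon that holds one hydrogen and a methyl group. So an amino group and an enol unit share the carbon C8, right next to the bare C1.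

The step carries C7 from C8 over to the neighbouring C1, and no hydrogen changes place. C7-C1 forms as a new bond, and C7-C8 breaks. C8-N5 rises to a double bond, and C8-C1 drops to a single bond. At the saddle point C1, C7 and C8 make up a ring of three atoms, and N5 lies outside that ring, so the changing bond C8-N5 lies outside it too.

New in the product is the branch at C1, which now bears C7, C8 and the methylene end. C8 bears a formal negative charge and no hydrogen, and N5, with its two hydrogens, bears a formal positive charge.

Barriers from the minimum at the reactant end of the path, in electronic energy, in the gas phase, on geometries optimised at B3LYP-D3(BJ)/def2-SVP. At M06-2X/def2-TZVP this step's barrier is 59.6 kcal/mol, at ωB97M-V/def2-TZVP 60.3 kcal/mol: a move by +0.7 kcal/mol. For that change the class's median is -0.3 kcal/mol over 116 steps computed alike; eight of ten lie between -1.1 kcal/mol and +0.6 kcal/mol; this step lies over the upper end of that span. Between M06-2X/def2-TZVP and ωB97M-V/def2-TZVP the class's median move is small, -0.3 kcal/mol: on a next step of this class computed alike it is the allowance that counts: 0.9 kcal/mol around the barrier at M06-2X/def2-TZVP with the median added, as in eight of ten or more of these steps. This step's own sum, 59.3 kcal/mol, misses its barrier at ωB97M-V/def2-TZVP by 1.0 kcal/mol: more than the allowance; without the median added the miss is 0.7 kcal/mol; this step is one of the 116 steps counted.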